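Read from the drawing, `Br[C:5]#[CH:8].C[S:4][OH:2]>>C[S@@:4]([C:5](Br)=[CH2:8])=[O:2]` has a bromine on C5 of the alkyne and one hydrogen on C8, and its partner has a methyl group on S4 and H2 on O2. As drawn, from left to right, this step is a syn addition of a sulfenic acid to an alkyne over five centres, giving the vinyl sulfoxide. The left side holds two molecules, bromoethyne and methanesulfenic acid; the right side holds one, `[CH2:8]=[C:5](Br)[S@:4](C)=[O:2]`, a methyl sulfoxide that carries a bromovinyl group. New on the product side are the C5-S4 bond and the C8-H2 bond. H2 passes from O2 to C8, and the O2-H2 bond is gone. The C8-C5 bond is drawn triple on the left and double on the right, and the bond from sulfur to its oxygen is drawn single on the left and double on the right. In the product, C5 bears bromine and S4, and C8 is a methylene end with two hydrogens. S4 is drawn as a stereocentre with one configuration.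

One set of geometries, optimised at B3LYP-D3(BJ)/def2-SVP, serves both levels; each reaction energy is taken between the separate, relaxed molecules of the two sides; the comparison is of electronic energies in the gas phase. At M06-2X/def2-TZVP this step's reaction energy is -35.0 kcal/mol; at ωB97M-V/def2-TZVP it is -38.1 kcal/mol: the reaction energy shifts by -3.1 kcal/mol. Within the class, over 339 counted steps, the same change of level shifts the reaction energy by -2.9 kcal/mol in the median, by -3.4 kcal/mol to -2.5 kcal/mol in eight of ten; this step is among those counted and lies inside that span. For a further step in this class, take 2.9 kcal/mol off the value at M06-2X/def2-TZVP, and the result estimates that step's reaction energy at ωB97M-V/def2-TZVP, give or take 0.5 kcal/mol (how far that span reaches from its median); the margin is on the shift between the two levels alone, not on how accurate either level is. Worked on this step, -35.0 kcal/mol less 2.9 kcal/mol makes -37.9 kcal/mol, where ωB97M-V/def2-TZVP gives -38.1 kcal/mol, 0.2 kcal/mol away, inside the margin; if the 2.9 kcal/mol is left out, the gap comes to 3.1 kcal/mol.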